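Student: When `[H]/N=N/C(N)=N/[H]` meets `C=C(C)C`, where along the path does the ring close, and how high is the climb?

Start with the drawings. In the labelled reaction `[H]/[N:9]=[N:2]/[C:5](N)=[N:6]/[H].C[C:4](C)=[CH2:8]>>C[C:4]1(C)[N:2]([NH-:9])[C:5](N)=[NH+:6][CH2:8]1` the nitrogen partner holds a chain N9, N2, C5, N6. C5 carries an amino group. N6 is an imine nitrogen with one hydrogen, and N9 is the outer azo nitrogen, also with one hydrogen. In the alkene, C4 carries two methyl groups and C8 is a plain methylene end. Two bonds form: C8-N6 closes on one side and C4-N2 closes on the other. No bond breaks. The product `C[C:4]1(C)[CH2:8][NH+:6]=[C:5](N)[N:2]1[NH-:9]` is a five-membered ring, drawn with a positive formal charge on N6 and a negative one on N9, which hangs outside the ring on N2.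

What would one expect from this alone? The forecaster reasoned that a charge-separated ring would be poorly stabilised without a surrounding medium. It reasoned that the product should therefore lie high and that the transition state should come late, with a large barrier. The forecaster pictured the open methylene end C8 as the nucleophilic carbon and N6 as the electrophilic end of the nitrogen partner. It expected C8 to reach N6 first, and it expected C4 to move toward N2 only once positive charge had gathered on the carbon bearing the two methyl groups. The forecaster concluded that the second closure would happen in a separate phase on the way down, so that the path would run in two stages through a single transition state.

Now the calculation, with two conventions set down beforehand. On energies: what follows is electronic energy at B3LYP-D3(BJ)/def2-SVP in the gas phase wherever nothing else is named, with each barrier counted from the complex of the two partners. On bonding, by bond order is meant the Wiberg bond order in the IAO basis, by charge the IAO charge.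

Look at the top of the profile and at the two gaps across which the partners join. 45% into the stretch of the path in which the bonds change, the electronic energy at B3LYP-D3(BJ)/def2-SVP in the gas phase stands at 32.4 kcal/mol above the complex of the two partners; C8-N6 is 2.00 Å long (bond order 0.42), C4-N2 is 2.20 Å long (0.27). The climb itself comes out as a 32.4 kcal/mol barrier in electronic energy above the complex of the two partners at B3LYP-D3(BJ)/def2-SVP in the gas phase. On the same geometries, a second level yields a 42.7 kcal/mol barrier in electronic energy above the complex of the two partners at ωB97M-V/def2-TZVP//B3LYP-D3(BJ)/def2-SVP in the gas phase. Regarding the height: the blind forecast of 37.0 kcal/mol for the barrier in electronic energy above the complex of the two partners at B3LYP-D3(BJ)/def2-SVP in the gas phase was 4.6 kcal/mol too high. As for where the top sits, the blind forecast that the transition state would be late does not hold: judged by how far the bond changes have come, the transition state is early.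

Next, go to the product end of the stretch and look at the same two contacts again. 97% into the stretch of the path in which the bonds change, the electronic energy at B3LYP-D3(BJ)/def2-SVP in the gas phase stands at 1.7 kcal/mol below the complex of the two partners; C8-N6 is 1.48 Å long (bond order 0.97), C4-N2 is 1.68 Å long (0.76).

That leaves two questions about the manner of the change. Turning to the sequence of the two new bonds: the blind forecast that C8-N6 would change before C4-N2 along the path stays open: the calculation does not settle it. The forecast that the path would run in two stages does not hold: along the path the bonds change in one stage.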